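`C[C:8]1(C(F)(F)F)[CH2:3][C:2](=O)[CH2:7]1`

C3-C8 and C7-C2 are the bonds that have to break in `C[C:8]1(C(F)(F)F)[CH2:3][C:2](=O)[CH2:7]1>>C[C:8](C(F)(F)F)=[CH2:7].O=[C:2]=[CH2:3]`.

The step drawn here, read from left to right, is a [2+2] cycloreversion of a cyclobutanone to a ketene and an alkene.

What is the starting molecule? It is `C[C:8]1(C(F)(F)F)[CH2:3][C:2](=O)[CH2:7]1`, a four-membered ring that runs C8, C3, C2, C7 and back to C8. C2 is the carbonyl carbon, double-bonded to oxygen. C3 and C7 are methylene carbons, both bonded to C2 and both bonded to C8. C8, across the ring from C2, is a quaternary carbon that bears a methyl group and a trifluoromethyl group.

Where do the two breaking bonds lie? C3-C8 joins a methylene carbon to the substituted carbon, and C7-C2 joins the other methylene carbon to the carbonyl carbon. They are opposite edges of the ring, so the ring comes apart into two fragments of two ring atoms each: C2 with C3, and C8 with C7.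

Does any bond have to be made? Between atoms unbonded in the reactant, none does. What is new lies in the two remaining ring bonds. C3-C2 rises to a double bond, which gives the ketene `[CH2:3]=[C:2]=O`, where C2 now carries two double bonds, one to oxygen and one to C3. C8-C7 rises to a double bond, which gives the alkene `[CH2:7]=[C:8](C)C(F)(F)F`, where C7 is now a methylene end.

The class here is one where one molecule passes through the saddle point; the barriers stand above the reactant at its lowest located minimum, and B3LYP-D3(BJ)/def2-SVP supplied energies, geometries and harmonic frequencies, for an ideal gas at 298.15 K and 1 atm. The Gibbs free energy of activation is the electronic barrier plus the changes in zero-point energy and thermal enthalpy, plus the entropy term, which is minus the temperature times the change in entropy. A barrier of 53.7 kcal/mol in free energy stands beside this step's electronic barrier of 56.6 kcal/mol: the correction is -2.9 kcal/mol. The entropy term alone comes to -0.7 kcal/mol: a single molecule keeps its translation and nearly all its rotation on the way to the saddle point. In the 53 steps counted for this class the median correction is -1.9 kcal/mol, four in five from -2.7 kcal/mol to -1.4 kcal/mol; this step's correction lies under that range. To estimate a further step of this class, take 1.9 kcal/mol off its electronic barrier and expect to be within 0.8 kcal/mol, as for at least four in five counted steps. For this step the median correction gives 54.7 kcal/mol, the computed barrier 53.7 kcal/mol: a gap of 1.0 kcal/mol, outside the margin.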